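Let us begin with the bonds, and you can follow them on the labelled structure `C[C:7]1=[C:6](C)[CH2:1][S:5](=O)(=O)[CH2:8]1`. C1-S5 breaks and C8-S5 breaks. These are the two links that hold the sulfur atom in the five-membered ring. Inside the carbon chain, C1-C6 rises to a double bond, C7-C8 rises to a double bond, and C6-C7 drops to a single bond. What leaves? The small molecule `O=S=O`. What stays? The open chain `[CH2:8]=[C:7](C)[C:6](=[CH2:1])C`, which carries a methyl group on C6 and another on C7.

Now the questions for today. How high is the saddle point of this step? And does that question have one answer, or several? Before any value you need a convention: energies are given in electronic energy at ωB97M-V/def2-TZVP//B3LYP-D3(BJ)/def2-SVP in the gas phase, unless something else is named, and a barrier is counted from the reactant at its lowest located minimum.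

On that convention the climb comes out as a barrier of 35.3 kcal/mol in electronic energy above the reactant at its lowest located minimum at ωB97M-V/def2-TZVP//B3LYP-D3(BJ)/def2-SVP in the gas phase. That is the bare value, and we now move through the kinds of energy one at a time.

What does the zero-point energy do? In the computed frequencies, going from electronic energy to electronic energy with zero-point energy at B3LYP-D3(BJ)/def2-SVP in the gas phase lowers the barrier, counted from the reactant at its lowest located minimum, by 2.0 kcal/mol. The saddle point then stands at a barrier of 33.3 kcal/mol in electronic energy with zero-point energy above the reactant at its lowest located minimum at ωB97M-V/def2-TZVP//B3LYP-D3(BJ)/def2-SVP in the gas phase.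

Next comes the enthalpy: going from electronic energy to enthalpy at B3LYP-D3(BJ)/def2-SVP in the gas phase lowers the barrier, counted from the reactant at its lowest located minimum, by 1.7 kcal/mol. You may also quote a barrier of 33.6 kcal/mol in enthalpy above the reactant at its lowest located minimum at ωB97M-V/def2-TZVP//B3LYP-D3(BJ)/def2-SVP in the gas phase.

Now the kind that enters a rate expression. The free energy of activation is the difference in free energy between the saddle point and the minimum from which you start. With all vibrations taken as harmonic, the calculation finds a barrier of 32.4 kcal/mol in free energy (harmonic, 1 atm) above the reactant at its lowest located minimum at ωB97M-V/def2-TZVP//B3LYP-D3(BJ)/def2-SVP in the gas phase.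

How are the low modes handled? There is a second treatment, and with it going from electronic energy to free energy (low modes after Grimme, 1 atm) at B3LYP-D3(BJ)/def2-SVP in the gas phase lowers the barrier, counted from the reactant at its lowest located minimum, by 2.6 kcal/mol. The same saddle point is then quoted as a barrier of 32.7 kcal/mol in free energy (low modes after Grimme, 1 atm) above the reactant at its lowest located minimum at ωB97M-V/def2-TZVP//B3LYP-D3(BJ)/def2-SVP in the gas phase.

Where does the count begin? So far the zero has been the one named in the convention. The path itself ends on the reactant side in a minimum of its own. For that starting point you obtain a barrier of 35.2 kcal/mol in electronic energy above the minimum at the reactant end of the path at ωB97M-V/def2-TZVP//B3LYP-D3(BJ)/def2-SVP in the gas phase.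

One setting remains, the standard state. What do you quote after that change? The harmonic result is a barrier of 32.4 kcal/mol in free energy (harmonic, 1 M) above the reactant at its lowest located minimum at ωB97M-V/def2-TZVP//B3LYP-D3(BJ)/def2-SVP in the gas phase.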